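`O=[S@:3]1[CH2:7][C:4](c2c(F)c(F)c(F)c(F)c2F)=[CH:2][CH2:5][O:9]1`

At the saddle point of this step the reacting atoms form a ring of six atoms: S3, C7, C4, C2, C5 and O9. The step as drawn is `O=[S@:3]1[CH2:7][C:4](c2c(F)c(F)c(F)c(F)c2F)=[CH:2][CH2:5][O:9]1>>O=[S:3]=[O:9].Fc1c(F)c(F)c([C:4](=[CH2:7])[CH:2]=[CH2:5])c(F)c1F`. The step drawn here, read from left to right, is a retro-hetero-Diels-Alder loss of sulfur dioxide from a sultine to a diene.

The structures can be read before any energy enters. In the reactant, S3 carries a further oxygen and is bonded to the methylene carbon C7 and to O9. C4 bears the pentafluorophenyl group and is joined to C2 by a double bond, and the methylene carbon C5 closes the connection to O9. Two bonds break, C7-S3 and C5-O9. C7-C4 rises to a double bond, C2-C5 rises to a double bond, O9-S3 rises to a double bond, and C4-C2 drops to a single bond. Sulfur and O9 leave as part of sulfur dioxide, while the carbons C7, C4, C2 and C5 remain as the diene, with the pentafluorophenyl group still on C4.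

How high is the saddle point above the reactant, and what reaction energy belongs to the step? How far do these numbers differ from one level of theory to another?

The saddle point and the minima on both sides were optimised at B3LYP-D3(BJ)/def2-SVP, in gas phase. The energies at B3LYP-D3(BJ)/6-31G(d) and B3LYP-D3(BJ)/def2-TZVP are single points on those structures. In this discussion, barriers are counted from the reactant at its lowest located minimum; unless something else is named they are given in electronic energy, in the gas phase, at B3LYP-D3(BJ)/def2-SVP. The transition state computed for this step is the exo one; the endo one lies lower in energy.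

The account begins at the level of the geometry, where the calculation gives a 22.1 kcal/mol barrier in electronic energy above the reactant at its lowest located minimum at B3LYP-D3(BJ)/def2-SVP in the gas phase. The overall step carries a reaction energy of 16.1 kcal/mol in electronic energy between the separate, relaxed molecules of the two sides at B3LYP-D3(BJ)/def2-SVP in the gas phase.

What do the single points give on these structures? The first of them yields a 20.7 kcal/mol barrier in electronic energy above the reactant at its lowest located minimum at B3LYP-D3(BJ)/6-31G(d)//B3LYP-D3(BJ)/def2-SVP in the gas phase. For the overall step, the corresponding figure is a reaction energy of 15.1 kcal/mol in electronic energy between the separate, relaxed molecules of the two sides at B3LYP-D3(BJ)/6-31G(d)//B3LYP-D3(BJ)/def2-SVP in the gas phase. In electronic energy in the gas phase, the change from B3LYP-D3(BJ)/def2-SVP to B3LYP-D3(BJ)/6-31G(d)//B3LYP-D3(BJ)/def2-SVP lowers the barrier, counted from the reactant at its lowest located minimum, by 1.4 kcal/mol.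

One level of the series remains. Its single point on the saddle point and the minima comes to a 17.2 kcal/mol barrier in electronic energy above the reactant at its lowest located minimum at B3LYP-D3(BJ)/def2-TZVP//B3LYP-D3(BJ)/def2-SVP in the gas phase. The loss of sulfur dioxide from the reactant then stands at a reaction energy of 5.3 kcal/mol in electronic energy between the separate, relaxed molecules of the two sides at B3LYP-D3(BJ)/def2-TZVP//B3LYP-D3(BJ)/def2-SVP in the gas phase. In electronic energy in the gas phase, the change from B3LYP-D3(BJ)/def2-SVP to B3LYP-D3(BJ)/def2-TZVP//B3LYP-D3(BJ)/def2-SVP lowers the barrier, counted from the reactant at its lowest located minimum, by 4.9 kcal/mol.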